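At the reactant end of the path there are two separate molecules, and nothing yet joins them. Drawn out, the whole step is `C[C:7]#[N+:2][S-:6].COC(=O)[C:5]#[C:9]C(F)(F)F>>COC(=O)[c:5]1[s:6][n:2][c:7](C)[c:9]1C(F)(F)F`. As drawn, from left to right, this step is a 1,3-dipolar cycloaddition of a nitrile sulfide to an alkyne.

On the left, C7 carries a methyl group and is triple-bonded to N2. N2 carries the formal plus charge and is joined to S6, which carries the formal minus charge. In the partner, C5 holds the ester group, C9 holds the trifluoromethyl group, and the triple bond C9-C5 runs between them. The product carries a five-membered ring. Going round it, one meets S6, N2, C7, C9 and C5. The ester group stays on C5, now next to S6, and the trifluoromethyl group stays on C9, now next to C7 with its methyl group.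

So two bonds form, C7-C9 and S6-C5, and each links one partner to the other. No bond breaks as drawn. C7-N2 and C9-C5, triple bonds on the left, are ring bonds on the right. That much can be read off the drawing. How the energy runs between the two sides takes a calculation.

For what comes now, barriers are counted from the complex of the two partners; unless something else is named they are given in electronic energy, in the gas phase, at B3LYP-D3(BJ)/def2-SVP. Throughout, bond orders are Wiberg bond orders in the IAO basis. Two pairs of atoms are worth watching: C7 with C9, and S6 with C5. At 2% of the stretch of the path in which the bonds change the electronic energy at B3LYP-D3(BJ)/def2-SVP in the gas phase is 6.0 kcal/mol above the complex of the two partners, with C7-C9 at 2.77 Å (bond order 0.05), S6-C5 at 2.92 Å (0.08).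

Where does the transition state lie on this stretch? The transition state lies at 26% of the stretch of the path in which the bonds change, and judged by how far the bond changes have come, the transition state is early. How high is that pass? The calculation gives a barrier in electronic energy above the complex of the two partners at B3LYP-D3(BJ)/def2-SVP in the gas phase that comes to 8.8 kcal/mol. Next to it stands a barrier in electronic energy above the complex of the two partners at ωB97M-V/def2-TZVP//B3LYP-D3(BJ)/def2-SVP in the gas phase that comes to 11.1 kcal/mol.

Do C7-C9 and S6-C5 change together or one after the other? At the transition state, S6-C5 and C7-C9 are about equally far along. For the path as a whole, along the path the bonds change in one stage.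

Back to the same two pairs, C7 with C9 and S6 with C5, on the other side of the pass. At 75% of the stretch of the path in which the bonds change the electronic energy at B3LYP-D3(BJ)/def2-SVP in the gas phase is 32.7 kcal/mol below the complex of the two partners, with C7-C9 at 1.58 Å (bond order 1.02), S6-C5 at 2.18 Å (0.87). The point at 75% of that stretch is not the path's end: its energy stands 45.2 kcal/mol above the minimum at the product end of the path. For the whole step the calculation arrives at a reaction energy in electronic energy between the minima at the two ends of the path at B3LYP-D3(BJ)/def2-SVP in the gas phase that comes to -77.9 kcal/mol.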